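Which bonds change in the step `CC/[C:7]([CH2:9]C)=[O+:1]/[O-:2]>>CC/[C:7](=[CH:9]\C)[O:1][OH:2]`, and what barrier does it have?

H9-O2 has to be made and H9-C9 has to be broken. As drawn, from left to right, this step is a 1,4-shift of a hydrogen from the syn alkyl group of a carbonyl oxide to its end oxygen. The reactant `CC[C:7]([CH2:9]C)=[O+:1][O-:2]` is a carbonyl oxide in which the carbon C7 bears no hydrogen: it carries two ethyl groups and a double bond to O1. O1 bears the formal positive charge, and the end oxygen O2, joined to O1 by a single bond, bears the formal negative charge. C9 is the methylene carbon of one of the ethyl groups, bonded to C7, to a methyl group, to H9 and to one further hydrogen. C7-O1 drops to a single bond and C9-C7 rises to a double bond. In the product `C/[CH:9]=[C:7](\CC)[O:1][OH:2]`, O2 bears the former H9 in a hydroperoxy group on C7, the formal charges are gone, and C9 bears the methyl group and one hydrogen.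

In this class one molecule passes through the saddle point; level, geometries and harmonic frequencies: B3LYP-D3(BJ)/def2-SVP; an ideal gas, 298.15 K, 1 atm; barriers count from the reactant at its lowest located minimum. A free energy of activation holds more than the electronic barrier: the changes in zero-point energy and thermal enthalpy, and the entropy change times minus the temperature. A correction of -2.5 kcal/mol leads from this step's barrier of 15.8 kcal/mol in electronic energy to 13.3 kcal/mol in free energy. Over 52 counted steps of the class: a median correction of -2.5 kcal/mol, -3.5 kcal/mol to -2.1 kcal/mol for four in five; this step's correction lies inside that range. To estimate a further step of this class, take 2.5 kcal/mol off its electronic barrier and expect to be within 1.0 kcal/mol, as for at least four in five counted steps. Here: 15.8 kcal/mol less 2.5 kcal/mol leaves 13.3 kcal/mol, against 13.3 kcal/mol computed: 0.0 kcal/mol apart, inside the margin.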